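The groups at the reacting atoms can be read directly from the drawing of `F/[CH:9]=[CH:7]/[CH:6]=[CH2:8].FC(F)[CH:2]=[O:5]>>FC(F)[C@H:2]1[CH2:8][CH:6]=[CH:7][C@H:9](F)[O:5]1`. Fluorine sits on C9, at one end of the four-carbon chain, and C8 at the other end carries only hydrogens. The difluoromethyl group stands on C2, the carbonyl carbon, whose oxygen is O5. As drawn, from left to right, this step is a hetero-Diels-Alder reaction of a diene with a heterodienophile. Two bonds form, C8-C2 and C9-O5. C2-O5 drops to a single bond, C6-C7 rises to a double bond, and C8-C6 and C7-C9 drop to single bonds. The drawn product is a six-membered ring of C2, C8, C6, C7, C9 and O5.

The forecaster expected the difluoromethyl group to draw electron density from the carbonyl and to make C2 strongly electrophilic. It reasoned that the strong carbon-oxygen pi bond would be costly to lose, and that the diene would have no alkoxy or amino group to activate it. It expected the electron-poor aldehyde to lower the barrier only in part. For the reaction energy, the forecaster reasoned that two pi bonds would be traded for two sigma bonds. It expected the loss of conjugation in the fluorinated diene and a carbon-oxygen sigma bond of moderate strength to hold back the energy released.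

What follows is electronic energy at ωB97M-V/def2-TZVP on geometries from B3LYP-D3(BJ)/def2-SVP in the gas phase, with each barrier counted from the separated molecules, wherever nothing else is named. The climb to the saddle point comes out as a 16.5 kcal/mol barrier in electronic energy above the separated molecules at ωB97M-V/def2-TZVP//B3LYP-D3(BJ)/def2-SVP in the gas phase. As to the height of that climb, the blind forecast of 24.0 kcal/mol for the barrier in electronic energy above the separated molecules at ωB97M-V/def2-TZVP//B3LYP-D3(BJ)/def2-SVP in the gas phase lies 7.5 kcal/mol over the calculated value.

One saddle point can carry several numbers, and the first thing to vary is the level applied to the unchanged geometries. The barrier in electronic energy above the separated molecules in the gas phase, always with the saddle point and the minima on both sides as optimised at B3LYP-D3(BJ)/def2-SVP, comes to 9.9 kcal/mol at B3LYP-D3(BJ)/def2-SVP, 15.8 kcal/mol at B3LYP/6-31G(d), 9.0 kcal/mol at B3LYP-D3(BJ)/6-31G(d), 13.6 kcal/mol at ωB97X-D/def2-SVP and 16.5 kcal/mol at ωB97M-V/def2-TZVP. Each can be set against the level that produced the geometries. Taking the first comparison, in electronic energy in the gas phase, the change from B3LYP-D3(BJ)/def2-SVP to B3LYP/6-31G(d)//B3LYP-D3(BJ)/def2-SVP raises the barrier, counted from the separated molecules, by 5.9 kcal/mol. Adding a second, in electronic energy in the gas phase, the change from B3LYP-D3(BJ)/def2-SVP to B3LYP-D3(BJ)/6-31G(d)//B3LYP-D3(BJ)/def2-SVP moves the barrier, counted from the separated molecules, by 0.9 kcal/mol: the two values count as about the same. For the third, in electronic energy in the gas phase, the change from B3LYP-D3(BJ)/def2-SVP to ωB97X-D/def2-SVP//B3LYP-D3(BJ)/def2-SVP raises the barrier, counted from the separated molecules, by 3.7 kcal/mol.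

The medium comes last, through four continuum treatments. For the first of them, the barrier, counted from the separated molecules, moves by 0.8 kcal/mol on the way from the gas phase into a conductor-like polarizable continuum model of acetonitrile, at B3LYP-D3(BJ)/def2-SVP, in electronic energy: the two values count as about the same. Next, the barrier, counted from the separated molecules, moves by 0.3 kcal/mol on the way from the gas phase into the SMD (solvation model based on density) continuum model of acetonitrile, at B3LYP-D3(BJ)/def2-SVP, in electronic energy: the two values count as about the same. Turning to the other solvent, the barrier, counted from the separated molecules, moves by 0.5 kcal/mol on the way from the gas phase into a conductor-like polarizable continuum model of toluene, at B3LYP-D3(BJ)/def2-SVP, in electronic energy: the two values count as about the same. With the remaining model, the barrier, counted from the separated molecules, moves by 0.1 kcal/mol on the way from the gas phase into the SMD (solvation model based on density) continuum model of toluene, at B3LYP-D3(BJ)/def2-SVP, in electronic energy: the two values count as about the same.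

The step leads to the ring. It ends in a reaction energy of -42.6 kcal/mol in electronic energy between the minima at the two ends of the path at ωB97M-V/def2-TZVP//B3LYP-D3(BJ)/def2-SVP in the gas phase. The path also shows a reaction energy of -38.4 kcal/mol in electronic energy between the minima at the two ends of the path at B3LYP-D3(BJ)/def2-SVP in the gas phase. The calculation adds a reaction energy of -42.8 kcal/mol in electronic energy between the separate, relaxed molecules of the two sides at ωB97M-V/def2-TZVP//B3LYP-D3(BJ)/def2-SVP in the gas phase. The blind forecast of -22.0 kcal/mol for the reaction energy in electronic energy between the separate, relaxed molecules of the two sides at ωB97M-V/def2-TZVP//B3LYP-D3(BJ)/def2-SVP in the gas phase lies 20.8 kcal/mol over the calculated value.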